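The forecaster thought first of charge: a carbanion at one end of a chain and an iminium group at the other should collapse onto each other. What can be read off the drawing before any reasoning is trusted? The reactant `C[C-:4](C)/[C:6](O)=[CH:3]\[NH+:8]=[CH2:9]` carries a formal negative charge on C4 and a formal positive charge on N8. C4 bears two methyl groups and is joined to C6. C6 holds the hydroxyl group and is double-bonded to C3. C3 is joined to N8, and N8 is double-bonded to the terminal methylene C9. In the product `C[C:4]1(C)[CH2:9][NH:8][CH:3]=[C:6]1O` the formal charges are gone and C4, C6, C3, N8 and C9 make up a ring of five atoms. The one bond that has to be made is C4-C9, the new bond that closes the ring.

The forecaster reasoned that the two methyl groups would leave the carbanion at C4 poorly stabilised and thus more nucleophilic. It reasoned that the hydroxyl group on C6 would push further charge toward C4. The unsubstituted methylene C9 was expected to be open to attack and strongly electrophilic. The forecaster argued that a charge-separated species without any surrounding medium should lie high above its neutral product, so that the step should release a great deal of energy. From that release the forecaster inferred that the transition state should come early, with the new bond still long. The barrier was expected to be low, and the forecaster assumed that it would consist of the cost of bringing the two chain ends within reach and of giving up some delocalisation.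

What has to be known to test this? To begin with, the distance between the two carbon atoms at the saddle point. The calculation locates a transition state with a single imaginary frequency of 292i cm-1, and it gives C4-C9 at 2.52 Å at the transition state, against C4-C9 at 1.55 Å at the product end of the path. On that distance: the blind forecast of 2.25 Å for C4-C9 at the transition state is 0.27 Å shorter than the calculated value.

A distance alone does not tell how much bonding there is, and a scale is needed: bond orders are Wiberg bond orders in the IAO basis and charges are IAO charges, at B3LYP-D3(BJ)/def2-SVP. On this scale the calculation gives a C4-C9 bond order of 0.39 at the transition state, and C4-C9 has made 34% of its change in bond order. What of the rest of the chain? There the calculation gives a C4-C6 bond order of 1.33, a C6-C3 bond order of 1.44 and a C9-N8 bond order of 1.31. As for the course of these changes, along the path the bonds change in one stage. On the place of the saddle point along the path: the blind forecast that the transition state would be early holds: the transition state is early.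

How much energy does the closure set free, and what does the climb cost? A convention comes before either number: what follows is electronic energy at ωB97M-V/def2-TZVP on geometries from B3LYP-D3(BJ)/def2-SVP in the gas phase wherever nothing else is named, with each barrier counted from the minimum at the reactant end of the path. For the closure as a whole the calculation gives a reaction energy of -41.7 kcal/mol in electronic energy between the minima at the two ends of the path at ωB97M-V/def2-TZVP//B3LYP-D3(BJ)/def2-SVP in the gas phase. For the climb it gives a barrier of 14.3 kcal/mol in electronic energy above the minimum at the reactant end of the path at ωB97M-V/def2-TZVP//B3LYP-D3(BJ)/def2-SVP in the gas phase. On the height of the climb: the blind forecast of 8.0 kcal/mol for the barrier in electronic energy above the minimum at the reactant end of the path at ωB97M-V/def2-TZVP//B3LYP-D3(BJ)/def2-SVP in the gas phase lies 6.3 kcal/mol under the calculated value.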